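`CC(C)/[CH:7]=[S+:8]/[O-:2].C[C:6](C)=[CH:9]OC(F)(F)F>>CC(C)[C@H:7]1[S:8][O:2][C:6](C)(C)[C@@H:9]1OC(F)(F)F`

`CC(C)/[CH:7]=[S+:8]/[O-:2].C[C:6](C)=[CH:9]C=O>>CC(C)[C@@H:7]1[S:8][O:2][C:6](C)(C)[C@H:9]1C=O`

As drawn, from left to right, either reaction is a 1,3-dipolar cycloaddition of a sulfine (a thiocarbonyl oxide) to an alkene.

In both reactions the same sulfine enters: C7 bears an isopropyl group and a hydrogen and is double-bonded to S8, which also bears O2. As drawn, S8 carries the positive formal charge and O2 the negative one. The alkene has the same core in each reaction: C6 bears two methyl groups and is double-bonded to C9, which bears one hydrogen. The bond changes are also the same in the trifluoromethoxy member and the formyl member. Two bonds form: C7-C9 joins the dipole's carbon to one alkene carbon, and O2-C6 joins the dipole's oxygen to the other. No bond breaks as drawn; C7-S8 drops to a single bond, and C9-C6 drops to a single bond.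

The one group that is changed stands on C9, an atom that receives a new bond, and next to C6, the other alkene carbon that receives one. In the trifluoromethoxy member, C9 carries an oxygen bonded in turn to a carbon with three fluorines. In the formyl member, C9 carries a carbon with one hydrogen and a doubly bonded oxygen.

Each product is a neutral five-membered ring, running S8, O2, C6, C9, C7 and back to S8, with the formal charges gone. C6 keeps its two methyl groups, C7 its isopropyl group and C9 its trifluoromethoxy or formyl group.

Which barrier is the lower is said only for gaps over 1.0 kcal/mol; no structure is optimised anew for either level: the geometries are those of B3LYP-D3(BJ)/def2-SVP; every barrier below is an electronic energy in the gas phase; the two barriers have the same kind of zero: the separated molecules.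

At B3LYP-D3(BJ)/def2-SVP, the trifluoromethoxy member has a barrier of 6.7 kcal/mol and the formyl member one of 3.5 kcal/mol, a gap of 3.2 kcal/mol with the formyl member as the lower.

The trifluoromethoxy member's barrier stands at 17.5 kcal/mol and the formyl member's at 13.8 kcal/mol at ωB97M-V/def2-TZVP, a gap of 3.7 kcal/mol with the formyl member as the lower.

With the change of level the trifluoromethoxy member's barrier moves by +10.8 kcal/mol and the formyl member's by +10.3 kcal/mol; with its sign, as the formyl member's barrier less the trifluoromethoxy member's, the gap reads -3.2 kcal/mol and then -3.7 kcal/mol: a move of 0.5 kcal/mol.

With 436 pairs of 356 reactions of this class counted, the same change of level moves a barrier by 11.6 kcal/mol in the median and a pair's gap by 0.7 kcal/mol, sizes without sign; eight of ten gaps move by 1.1 kcal/mol or less; where the gap is called at B3LYP-D3(BJ)/def2-SVP, in 297 pairs, the order holds at ωB97M-V/def2-TZVP in 249, turns in none and is too close to call in 48; the count takes in this pair too.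

Turning to a further pair of the class, the gap at ωB97M-V/def2-TZVP is estimated as the gap at B3LYP-D3(BJ)/def2-SVP, plus or minus 1.1 kcal/mol in eight cases of ten; a single barrier is another matter: its median move, 11.6 kcal/mol, is at least twice the gap's, 0.7 kcal/mol; the 1.1 kcal/mol comes from the spread of the gaps' moves and says nothing of the error of either level.

With 0.5 kcal/mol, the move of this pair's gap lies within the allowance of 1.1 kcal/mol; the order of the two holds, with the formyl member the lower at B3LYP-D3(BJ)/def2-SVP as at ωB97M-V/def2-TZVP.

How often such an estimate holds was counted on some computed cases of the class; for further cases it may hold less often.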